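`Clc1ccc([C:3]#[N+:4][S-:2])cc1.c1coc([C:6]#[CH:9])c1`

Two bonds have to be made, C3-C6 and S2-C9, and a sceptic wants to see every atom that carries them. Here is the reaction as drawn: `Clc1ccc([C:3]#[N+:4][S-:2])cc1.c1coc([C:6]#[CH:9])c1>>Clc1ccc(-[c:3]2[n:4][s:2][cH:9][c:6]2-c2ccco2)cc1`. Read the left side slowly. In `Clc1ccc([C:3]#[N+:4][S-:2])cc1`, C3 carries the chlorophenyl ring and is joined by a triple bond to N4. N4 bears a formal positive charge and is joined to S2, which bears a formal negative charge. In `c1coc([C:6]#[CH:9])c1`, C6 carries the furan ring and is joined by a triple bond to C9, and C9 is the end carbon with its single hydrogen.

Now the right side. In `Clc1ccc(-[c:3]2[n:4][s:2][cH:9][c:6]2-c2ccco2)cc1`, C3 is still joined to N4, N4 to S2, and C6 to C9, while the two new bonds close those atoms into a loop: C3, N4, S2, C9, C6, and back to C3. The labels fix which atom meets which: C3 goes to C6, S2 goes to C9, and the chlorophenyl ring and the furan ring end up on the neighbouring ring carbons C3 and C6, while C9 keeps its hydrogen. The drawing puts C3-N4 and C6-C9 inside that loop as ring bonds, where the left side has them triple. The product holds a five-membered ring of three carbons, one nitrogen and one sulfur.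

The step drawn here, read from left to right, is a 1,3-dipolar cycloaddition of a nitrile sulfide to an alkyne.

A claim needs its terms. What follows is electronic energy at B3LYP-D3(BJ)/def2-SVP in the gas phase wherever nothing else is named, with each barrier counted from the complex of the two partners. For the bonds, the bond orders are of Wiberg's kind, in the IAO basis.

Look at the two pairs that must join: how wide is the gap between C3 and C6, and between S2 and C9?

3% into the stretch of the path in which the bonds change, the electronic energy at B3LYP-D3(BJ)/def2-SVP in the gas phase stands at 10.9 kcal/mol above the complex of the two partners; C3-C6 is 2.73 Å long (bond order 0.04), S2-C9 is 2.77 Å long (0.10).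

Where, then, does the transition state lie on this stretch? The transition state comes at 29% of the stretch of the path in which the bonds change. How far have the bonds come there? Judged by how far the bond changes have come, the transition state is early. And how high is it? That climb comes out as a barrier in electronic energy above the complex of the two partners at B3LYP-D3(BJ)/def2-SVP in the gas phase that comes to 16.3 kcal/mol. Beside it stands a barrier in electronic energy above the complex of the two partners at ωB97M-V/def2-TZVP//B3LYP-D3(BJ)/def2-SVP in the gas phase that comes to 17.6 kcal/mol. The path runs in one stage.

Back to the atoms that carry the new ring: what do C3-C6 and S2-C9 measure at a point past the top? 74% into the stretch of the path in which the bonds change, the electronic energy at B3LYP-D3(BJ)/def2-SVP in the gas phase stands at 23.6 kcal/mol below the complex of the two partners; C3-C6 is 1.71 Å long (bond order 0.92), S2-C9 is 2.14 Å long (0.92). The point at 74% of that stretch is not the path's end: its energy stands 44.6 kcal/mol above the minimum at the product end of the path. The calculation finds a reaction energy of -68.2 kcal/mol in electronic energy between the minima at the two ends of the path at B3LYP-D3(BJ)/def2-SVP in the gas phase. With the geometries unchanged, a better level, ωB97M-V/def2-TZVP, gives this step a reaction energy of -78.4 kcal/mol.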